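`Fc1ccc(-[c:4]2[n:7][n:6][n:8](-c3ccccc3)[n:9]2)cc1`

Notes on this one, starting from the groups at the ring. C4 carries a para-fluorophenyl group, and N8 carries an unsubstituted phenyl group. N7 and N9 are the two ring neighbours of C4, N6 and N9 are the two ring neighbours of N8, and N6, N7 and N9 bear no substituent at all. The whole step as drawn: `Fc1ccc(-[c:4]2[n:7][n:6][n:8](-c3ccccc3)[n:9]2)cc1>>Fc1ccc([C:4]#[N+:9][N-:8]c2ccccc2)cc1.[N:7]#[N:6]`. The step drawn here, read from left to right, is a loss of dinitrogen from a 2,5-disubstituted tetrazole to a nitrile imine.

The reactant, `Fc1ccc(-[c:4]2[n:7][n:6][n:8](-c3ccccc3)[n:9]2)cc1`, is one neutral molecule with no formal charges. The tetrazole is a five-membered ring of one carbon and four nitrogens. Going round it, the atoms run C4, N7, N6, N8, N9 and back to C4. On the fluorinated aryl ring, the fluorine stands opposite the carbon bonded to C4.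

Two bonds break, both in the ring: C4-N7 breaks, and N8-N6 breaks. These two bonds are the ones that tie the neighbouring pair N6 and N7 into the ring, so that pair comes away as one unit. No bond forms between atoms that were unconnected in the reactant. The remaining changes lie in C4-N9 and N6-N7, two connections that exist already.

The ring is gone. N6 and N7 leave as dinitrogen, `[N:7]#[N:6]`, with N6-N7 drawn as a triple bond. The other product, `Fc1ccc([C:4]#[N+:9][N-:8]c2ccccc2)cc1`, is an open chain with C4-N9 drawn as a triple bond, a formal plus charge on N9 and a formal minus charge on N8, and each aryl group stays on its original atom.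

On geometries from B3LYP-D3(BJ)/def2-SVP throughout: electronic energies in the gas phase, with barriers from the reactant at its lowest located minimum. At B3LYP-D3(BJ)/def2-SVP this step's barrier is 39.2 kcal/mol, at ωB97M-V/def2-TZVP 47.7 kcal/mol: a move by +8.5 kcal/mol. Its class, 125 steps computed alike, has a median of +7.9 kcal/mol for that change, with eight of ten from +6.8 kcal/mol to +9.0 kcal/mol: this step lies inside that span. A next step of this class computed alike: its barrier at B3LYP-D3(BJ)/def2-SVP plus the class's median, give or take 1.1 kcal/mol, is what to expect at ωB97M-V/def2-TZVP: it held in eight of ten or more of these steps. On this step itself 39.2 kcal/mol with the median added gives 47.1 kcal/mol, 0.6 kcal/mol from the 47.7 kcal/mol at ωB97M-V/def2-TZVP: within that allowance.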